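Question: for the step `c1(C(=O)Nc2nc(-c3ccccc3C)nc(SC)n2)ccc(cc1)-[c:10]1[n:9][n:4][c:8](C)[n:5][n:7]1.[CH2:11]=[CH:6]OC>>c1(nc(nc(n1)NC(=O)c1ccc(cc1)[C@:10]12[CH2:11][C@H:6](OC)[C@:8](C)([N:5]=[N:7]1)[N:4]=[N:9]2)-c1ccccc1C)SC`, which bonds change, what does the transition state look like, and how high does the barrier lie?

Answer: the substrate holds a six-membered ring of C10, N7, N5, C8, N4 and N9. C8 carries a methyl group. C10 carries a benzene ring, and para to C10 that ring bears the amide carbonyl. In the methyl vinyl ether, C6 carries the methoxy group and C11 is the methylene end.

The reaction is a cycloaddition of an alkene to a tetrazine, as far as the bicycle that still holds nitrogen.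

Two bonds form: C10-C11 joins the methylene end to the carbon with the benzene ring, and C8-C6 joins the carbon with the methoxy group to the carbon with the methyl group. C11-C6 drops to a single bond. C10-N7, C10-N9, N5-C8 and C8-N4 drop to single bonds, while N7-N5 and N4-N9 rise to double bonds. In the product, C10 and C8 each carry four single bonds. Behind both energies and geometries stands a neural network potential, OrbMol v2. The potential approximates ωB97M-V/def2-TZVPD. Geometries and energies both carry a correction from a small network taught on related steps at the potential's target DFT level.

The two ends of the ring bear different groups, as do the two ends of the ether. Are the two new bonds equally long at the saddle point? C8-C6 at the saddle, 2.19 Å, is longer than C10-C11, 1.99 Å. How long are they once formed? The optimised structure shows C10-C11 measuring 1.55 Å at the product end and C8-C6 measuring 1.56 Å at the product end.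

In what follows, GFN2-xTB supplied the Wiberg bond orders and the charges. What bond orders go with the two lengths at the saddle point? The new bonds show a C10-C11 bond order of 0.42 in the transition state and a C8-C6 bond order of 0.26. What remains of the double bond of the ether? It shows a C11-C6 bond order of 1.42. And the ring? At C10 the computation gives a C10-N7 bond order of 1.18 and a C10-N9 bond order of 1.17. At C8 the ring bonds show an N5-C8 bond order of 1.24 and a C8-N4 bond order of 1.24. Between these carbons, the two nitrogen-nitrogen bonds show an N7-N5 bond order of 1.54 and an N4-N9 bond order of 1.56.

Which partner gives up charge? The methyl vinyl ether has given up electron density at the transition state, and the substrate has taken up electron density at the saddle point.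

Now the energy. How large is the barrier? The measure is gas-phase electronic energy, from the isolated molecules. The calculation yields a 15.2 kcal/mol barrier. Where does the step come out? The step comes out with a -17.0 kcal/mol reaction energy between the separate, relaxed molecules of the two sides. The barrier is that of a single initial conformer.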